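Which bonds change between the labelled atoms in `CC[C:2]#[C:4][CH2:7][O:6][S:9]CC(=O)OC>>CC[C:2](=[C:4]=[CH2:7])[S@@:9](CC(=O)OC)=[O:6]`, and how high is the barrier of this step? As drawn, from left to right, this step is a [2,3]-sigmatropic rearrangement of a propargylic sulfenate to an allenyl sulfoxide.

The bond C2-S9 has to be made and the bond C7-O6 has to be broken, and three further bonds among the reacting atoms change their order: C2-C4, C4-C7 and O6-S9. The reactant is an open chain with no ring. C2 and C4 are the two carbons of its triple bond. C2 bears the ethyl group, and C4 bears the methylene carbon C7. C7 carries O6, and O6 is bonded to S9, a sulfur with one further substituent: a methylene group attached to the carbonyl carbon of a methyl ester. Three atoms lie between C2 and S9 along the chain: C4, C7 and O6. At the saddle point, the reacting atoms C2, C4, C7, O6 and S9 form a ring of five atoms. The ethyl group and the ester group stand outside this set of atoms, and no bond within them changes. No hydrogen moves: C7 keeps its two hydrogens.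

C2-S9 forms, and C7-O6 breaks. O6 stays bonded to S9, and O6-S9 rises to a double bond. C4-C7 rises to a double bond, and C2-C4, a triple bond in the reactant, drops to a double bond. New in the product are an allene with a terminal methylene at C7 and a sulfoxide at C2, whose sulfur S9 is drawn as a stereocentre.

Gas phase, electronic energies, barriers from the reactant at its lowest located minimum; the geometries come from B3LYP-D3(BJ)/def2-SVP. -6.6 kcal/mol: by so much this step's barrier moves from B3LYP-D3(BJ)/def2-SVP, 21.5 kcal/mol, to B3LYP-D3(BJ)/def2-TZVP, 14.9 kcal/mol. Of its class 42 steps are computed alike: for them that move has a median of -5.3 kcal/mol, and eight of ten lie between -6.0 kcal/mol and -4.3 kcal/mol: this step lies under the lower end of that span. A next step of this class computed alike: its barrier at B3LYP-D3(BJ)/def2-SVP plus the class's median, give or take 1.0 kcal/mol, is what to expect at B3LYP-D3(BJ)/def2-TZVP: it held in eight of ten or more of these steps. For this step the sum is 16.2 kcal/mol and the barrier at B3LYP-D3(BJ)/def2-TZVP 14.9 kcal/mol: 1.3 kcal/mol apart, outside the allowance; with nothing added the two barriers lie 6.6 kcal/mol apart; this step is itself among the 42 steps counted.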